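`CC(=O)N(C)[C@@H]1C[C@H:5]2[CH:7]=[CH:4][C@@H:6]1[N:9]=[N:3]2>>CC(=O)N(C)[C@@H]1C[CH:5]=[CH:7][CH:4]=[CH:6]1.[N:3]#[N:9]`

`C1CC1[C@@H]1C[C@H:5]2[CH:7]=[CH:4][C@@H:6]1[N:9]=[N:3]2>>C1CC1[C@@H]1C[CH:5]=[CH:7][CH:4]=[CH:6]1.[N:3]#[N:9]`

One class holds both reactions shown: taken from left to right as drawn, either one is a retro-Diels-Alder loss of dinitrogen from the bridged adduct of an azine and an alkene or allene.

Same frame on the left-hand side in both the acetyl(methyl)amino member and the cyclopropyl member: a ring of six carbons, with a bridge of two nitrogens across it. Reading the labels, C5 carries N3, C6 carries N9, N3 and N9 share a double bond, and the ring's carbon-carbon double bond is C4-C7. On the right-hand side each member has two molecules: a cyclohexadiene ring carrying the group, and dinitrogen. For both members, C5-N3 and N9-C6 break and are gone from the right-hand side. C5-C7 and C6-C4 rise to double bonds, C4-C7 drops to a single bond, and N3-N9 rises to a triple bond. One thing separates the two members: the group on one ring carbon. The acetyl(methyl)amino member has an amide nitrogen bonded there, and the cyclopropyl member has a three-membered carbon ring. That ring carbon carries no label and is bonded to C6, and on its other side to a methylene that leads to C5. On either side of the arrow, then, the group sits next to C6, on a carbon whose own ring bonds are unchanged.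

The reaction energies compared are electronic ones, for the gas phase; the four numbers rest on the structures optimised at B3LYP-D3(BJ)/def2-SVP; either member's reaction energy is a difference between the separate, relaxed molecules of the two sides: right-hand side less left-hand side; lower means further towards the negative; at 1.0 kcal/mol or less apart, two reaction energies are too close to call.

Taken at B3LYP-D3(BJ)/def2-SVP, the reaction energy is -36.0 kcal/mol in the acetyl(methyl)amino member's case and -34.4 kcal/mol in the cyclopropyl member's: the acetyl(methyl)amino member is lower in reaction energy by 1.6 kcal/mol.

The reaction energies at ωB97M-V/def2-TZVP are -39.1 kcal/mol (the acetyl(methyl)amino member) and -37.5 kcal/mol (the cyclopropyl member): the acetyl(methyl)amino member is lower in reaction energy by 1.6 kcal/mol.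

On paper, the cyclopropyl member's reaction forwards and the acetyl(methyl)amino member's backwards add up to an exchange, whose energy is the cyclopropyl member's reaction energy less the acetyl(methyl)amino member's.

From B3LYP-D3(BJ)/def2-SVP to ωB97M-V/def2-TZVP, -3.1 kcal/mol is the shift of the acetyl(methyl)amino member's reaction energy and -3.1 kcal/mol that of the cyclopropyl member's; the difference is +1.6 kcal/mol both times: unchanged to the tenth.

From 385 reactions of this class 416 pairs were formed and counted: by size, reaction energies shift by 3.1 kcal/mol in the median and differences change by 0.2 kcal/mol; eight in ten differences change by no more than 0.5 kcal/mol; a lower member is named at B3LYP-D3(BJ)/def2-SVP in 191 pairs; at ωB97M-V/def2-TZVP that member stays lower in 168, gives way in none, and the call is too close in 23; this pair is one of the pairs counted for the class.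

For one more pair from the class, take the difference as it stands at B3LYP-D3(BJ)/def2-SVP and use that value at ωB97M-V/def2-TZVP: eight pairs out of ten stay within 0.5 kcal/mol; the lower member stays the lower in 168 of 191 pairs that can be ranked; one reaction energy alone shifts by 3.1 kcal/mol in the median, at least double the 0.2 kcal/mol of a difference; agreement between the two settings is counted; the accuracy of either level is a separate matter.

In this pair the difference is the same to the tenth at both settings, within the rule's 0.5 kcal/mol; at B3LYP-D3(BJ)/def2-SVP as at ωB97M-V/def2-TZVP, the lower reaction energy belongs to the acetyl(methyl)amino member.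

How often such an estimate holds was counted on some computed cases of the class; for further cases it may hold less often.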